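`CC1O[C:4](=O)[C:3]1=O.C[CH:7]=[CH2:6]`

The bonds at issue are C7-C4, C6-C3 and C4-C3, labelled in the reaction `CC1O[C:4](=O)[C:3]1=O.C[CH:7]=[CH2:6]>>CC1O[C:4](=O)[CH:7](C)[CH2:6][C:3]1=O`. The steps of its class are taken from two public data sets and computed anew: those in which the same pattern of bonds between the same elements forms, breaks and changes in order. The molecule `CC1O[C:4](=O)[C:3]1=O` is a four-membered ring of three carbons and one oxygen. C4 is the carbonyl carbon of the ring's ester group: it bears a carbonyl oxygen and is bonded to the ring oxygen and to C3. C3 is a ketone carbon: it bears its own carbonyl oxygen and is bonded to C4 and to the fourth ring atom, a carbon that carries a methyl group and one hydrogen and is also bonded to the ring oxygen. The two carbonyl carbons are therefore neighbours in the ring. The partner `[CH2:6]=[CH:7]C` is propene: C7 is the alkene carbon with the methyl group and one hydrogen, C6 is the methylene end with two hydrogens, and C7-C6 is the double bond.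

In this step C4-C3, the bond between the two carbonyl carbons, breaks. C7-C4 forms between the ester carbonyl carbon and the methyl-bearing alkene carbon. C6-C3 forms between the ketone carbon and the methylene end. C7-C6 drops to a single bond. At the saddle point, C3, C4, C7 and C6 form a ring of four atoms. The product `C[CH:7]1[CH2:6][C:3](=O)C(C)O[C:4]1=O` has a six-membered ring, in which C7 bears the methyl group and one hydrogen and is bonded to the ester carbonyl carbon, while C6 is a ring methylene bonded to the ketone carbon.

Counted from the separated molecules: electronic energies, gas phase, geometries from B3LYP-D3(BJ)/def2-SVP throughout. From B3LYP/def2-SVP to B3LYP-D3(BJ)/def2-SVP this step's barrier goes from 44.8 kcal/mol to 37.5 kcal/mol: by -7.3 kcal/mol. The class's own record, 189 steps computed alike: a median move of -7.1 kcal/mol, eight of ten from -8.6 kcal/mol to -5.6 kcal/mol: this step lies inside that span. In eight of ten or more of these steps the class's median, added to the barrier at B3LYP/def2-SVP, gave the barrier at B3LYP-D3(BJ)/def2-SVP to within 1.5 kcal/mol: on a next step of the class computed alike allow for that much. On this step itself 44.8 kcal/mol with the median added gives 37.7 kcal/mol, 0.2 kcal/mol from the 37.5 kcal/mol at B3LYP-D3(BJ)/def2-SVP: within that allowance; with nothing added the two barriers lie 7.3 kcal/mol apart; this step is one of the 189 steps counted.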